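Let us put the ethyl member on the board: `CC[c:1]1o[cH:7][cH:9][cH:4]1.Clc1ccccc1[CH:5]=[O:2]>>CC[C@:1]12O[C@H:7]([CH:9]=[CH:4]1)[O:2][C@@H:5]2c1ccccc1Cl`. The ethyl group sits on C1, a ring carbon bonded to the ring oxygen, and C1 is one of the atoms that gains a bond. The other member, `CS[c:1]1[cH:4][cH:9][cH:7]o1`, carries a methylthio group on that very carbon, with sulfur attached directly to C1. Nothing else differs: both meet `[O:2]=[CH:5]c1ccccc1Cl`, whose C5 bears the chlorinated aryl ring and whose O2 is the carbonyl oxygen. Across the furan, C7 is the other ring carbon bonded to the ring oxygen, and it bears only hydrogen. Two bonds form: C1-C5 and C7-O2. In the drawn product C4-C9 rises to a double bond, while C1-C4, C9-C7 and C5-O2 each drop to a single bond.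

What would we say from the structures alone? The forecaster reasoned that the aldehyde would act as the electrophilic partner. It expected that a group able to stabilize positive charge building up in the ring should lower the barrier. The forecaster judged the ethyl group a weak donor. It reasoned that a sulfur lone pair could feed the ring and that sulfur should support electron deficiency at C1. The forecaster thought that the size of sulfur and its inductive pull would trim this advantage. The forecaster concluded that the methylthio member would have the lower barrier, and it guessed how wide the gap would be.

Our convention: unless something else is named, barriers are counted from the separated molecules and given in electronic energy, in the gas phase, at ωB97M-V/def2-TZVP//B3LYP-D3(BJ)/def2-SVP. The blind forecast that the methylthio member would have the lower barrier does not hold: the barrier in electronic energy above the separated molecules at ωB97M-V/def2-TZVP//B3LYP-D3(BJ)/def2-SVP in the gas phase for the methylthio member, 23.7 kcal/mol, is higher than that for the ethyl member, 22.2 kcal/mol. As to the size of the gap, the blind forecast of 1.5 kcal/mol for the gap by which the methylthio member would lie below the other, both barriers taken in electronic energy above the separated molecules at ωB97M-V/def2-TZVP//B3LYP-D3(BJ)/def2-SVP in the gas phase, came out 3.0 kcal/mol too large. In the calculation, the barrier in electronic energy above the separated molecules at ωB97M-V/def2-TZVP//B3LYP-D3(BJ)/def2-SVP in the gas phase of the methylthio member lies 1.5 kcal/mol above that of the ethyl member.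

For the transition states we need a yardstick: the bond orders are of Wiberg's kind, in the IAO basis, at B3LYP-D3(BJ)/def2-SVP. The methylthio group stands on C1. The bond to ask about next is C1-C5. The calculation finds that the two members are about the same in the mean share of their change in bond order that the two forming bonds have made and the share of its change in bond order that C1-C5 has made, all at the transition state. The other forming bond, C7-O2, closes at C7, the carbon bearing only hydrogen. In the optimised structures, the share of its change in bond order that C7-O2 has made at the transition state of the methylthio member, 55%, is larger than that at the transition state of the ethyl member, 49%. C1-C5 and C7-O2 are about equally far along at the transition state of the methylthio member. How evenly do the two bonds change? Here the synchronicity at the transition state of the ethyl member, 0.90, is smaller than that at the transition state of the methylthio member, 1.00. Along the path, the transition state is central in both members.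

Where does the step end? The reaction energy in electronic energy between the separate, relaxed molecules of the two sides at ωB97M-V/def2-TZVP//B3LYP-D3(BJ)/def2-SVP in the gas phase for the methylthio member, 2.4 kcal/mol, is higher than that for the ethyl member, 1.1 kcal/mol. And the barriers once more, from the geometry calculations: the barrier in electronic energy above the separated molecules at B3LYP-D3(BJ)/def2-SVP in the gas phase for the ethyl member, 21.4 kcal/mol, and that for the methylthio member, 21.9 kcal/mol, are about the same.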